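`COC(=O)[C:4]1=[CH:1][C@H:7]2[C@@H]([Se]C)C[C@@H:6]1[O:2][C:9]2=O`

A methyl ester group sits on C4, one of the two alkene carbons, and a methylselanyl group sits on the ring carbon bonded to C7: `COC(=O)[C:4]1=[CH:1][C@H:7]2[C@@H]([Se]C)C[C@@H:6]1[O:2][C:9]2=O>>COC(=O)[C:4]1=[CH:6]C[C@H]([Se]C)[CH:7]=[CH:1]1.O=[C:9]=[O:2]`.

As drawn, from left to right, this step is a retro-Diels-Alder loss of carbon dioxide from the bicyclic adduct of a 2-pyrone and an alkene.

What holds the reactant `COC(=O)[C:4]1=[CH:1][C@@H:7]2[C:9](=O)[O:2][C@H:6]1C[C@@H]2[Se]C` together? A six-membered carbocycle runs from C4 through C1, C7, the selenium-bearing carbon and a methylene carbon to C6, with C4 double-bonded to C1. C6 and C7 are the bridgeheads, and each bears one hydrogen. A lactone bridge spans them: C6 bears O2, O2 is bonded to C9, and C9 carries a carbonyl oxygen and is bonded to C7.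

Which bonds are lost? Two bonds break, C7-C9 and C6-O2, one at each bridgehead. O2-C9 rises to a double bond, and C9 with its two oxygens is the carbon dioxide `O=C=O`.

What is new in the six-membered ring? It is now the cyclohexadiene `COC(=O)[C:4]1=[CH:6]C[C@H]([Se]C)[CH:7]=[CH:1]1`. C7-C1 rises to a double bond and C4-C6 rises to a double bond, while C1-C4 drops to a single bond. C4, bearing the ester group, is now an inner carbon of the diene, and C6 and C7 are its two ends, each an alkene carbon with one hydrogen.

Both barriers count from the reactant at its lowest located minimum, at B3LYP-D3(BJ)/def2-SVP, with geometries and harmonic frequencies of that level, as an ideal gas at 298.15 K and 1 atm; in this class one molecule passes through the saddle point. A free energy of activation holds more than the electronic barrier: the changes in zero-point energy and thermal enthalpy, and the entropy change times minus the temperature. This step's barrier goes from 30.5 kcal/mol in electronic energy to 28.1 kcal/mol in free energy: by -2.4 kcal/mol. In the 244 steps counted for this class the median correction is -3.0 kcal/mol, four in five from -3.5 kcal/mol to -2.6 kcal/mol; this step's correction lies over that range. An estimate for a further step of the class: its electronic barrier with 3.0 kcal/mol taken off, give or take 0.5 kcal/mol; at least four counted steps in five bear that out. Here: 30.5 kcal/mol less 3.0 kcal/mol leaves 27.5 kcal/mol, against 28.1 kcal/mol computed: 0.6 kcal/mol apart, outside the margin. B3LYP-D3(BJ)/def2-SVP puts this step's electronic barrier too low: on the same geometries ωB97M-V/def2-TZVP gives 37.6 kcal/mol.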